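`O=[C:5]=[C:3](F)F.CC[C:4]#[C:8]c1ccco1`

One group is swapped, the group on C8, and I start there. In `CC[C:4]#[C:8]c1ccco1` it is 2-furyl. In `CC[C:4]#[C:8]CC(C)C` it is isobutyl. I look at how each one is attached. The 2-furyl group joins C8 through a ring carbon next to the ring oxygen. The isobutyl group joins C8 through a methylene, and its branch point is the next carbon along. The ethyl group on C4 stays, and the other partner stays too: `O=[C:5]=[C:3](F)F`, with C5 as the carbonyl carbon and C3 as the carbon with two fluorines.

Now I draw the step for the 2-furyl member: `O=[C:5]=[C:3](F)F.CC[C:4]#[C:8]c1ccco1>>CC[C:4]1=[C:8](c2ccco2)[C:5](=O)[C:3]1(F)F`. The isobutyl member has the same bond changes. Two bonds form, C3-C4 and C5-C8. C3-C5 drops to a single bond, and C4-C8 drops from a triple to a double bond. The product carries a four-membered ring with a ketone in it. C8 gains a bond in this step. The swapped group sits directly on that atom.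

Three questions are open. What does the swap do to the barrier? Which new bond has come further at each transition state? Where does each member end up?

I need energies now. Here the level is ωB97M-V/def2-TZVP//B3LYP-D3(BJ)/def2-SVP in the gas phase, energies are told in electronic energy and a barrier is measured from the complex of the two partners, save where something else is named. I go to the barrier. Going from the 2-furyl member to the isobutyl member lowers the barrier in electronic energy above the complex of the two partners at ωB97M-V/def2-TZVP//B3LYP-D3(BJ)/def2-SVP in the gas phase by 2.3 kcal/mol, from 8.7 kcal/mol to 6.4 kcal/mol.

Next come the two transition states, one member at a time. Bond orders are Wiberg bond orders in the IAO basis, at B3LYP-D3(BJ)/def2-SVP. I take C5-C8 now. It ends on C8, the carbon with the swapped group. C3-C4 is the bond to set beside it. Has C5-C8 come further than C3-C4 in the 2-furyl member? C5-C8 is further along than C3-C4 at the transition state of the 2-furyl member. I commit to that and turn to the isobutyl member. Same question, same two bonds. At the transition state of the isobutyl member, C5-C8 is further along than C3-C4.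

How far has each bond come in one member against the other, and how evenly do they change? The two members are about the same in the mean share of their change in bond order that the two forming bonds have made, the share of its change in bond order that C3-C4 has made, the share of its change in bond order that C5-C8 has made and the synchronicity, all at the transition state. Where on the path do the saddle points sit? The transition state is early in both members.

That leaves the far end of the path, the two ring products. The reaction energy in electronic energy between the minima at the two ends of the path at ωB97M-V/def2-TZVP//B3LYP-D3(BJ)/def2-SVP in the gas phase for the isobutyl member, -67.9 kcal/mol, is higher than that for the 2-furyl member, -73.9 kcal/mol.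

One last check on the barrier: the method that built the geometries has its own pair of values. The 2-furyl member has a barrier for the 2-furyl member of 7.2 kcal/mol in electronic energy above the complex of the two partners at B3LYP-D3(BJ)/def2-SVP in the gas phase. The isobutyl member has a barrier for the isobutyl member of 5.0 kcal/mol in electronic energy above the complex of the two partners at B3LYP-D3(BJ)/def2-SVP in the gas phase.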